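`C[S:2]Cc1ccco1.C/C=C/[CH2:8][Cl:5]`

Notes to self: read the structures before anything else. S2 carries two carbon groups, a methyl and a methylene that links it to a furan ring, and it has no charge as drawn. C8 is a methylene with Cl5 on it. Next door to C8 stands a carbon-carbon double bond, and a methyl group sits on the far end of that double bond. The reaction as drawn: `C[S:2]Cc1ccco1.C/C=C/[CH2:8][Cl:5]>>C/C=C/[CH2:8][S@@+:2](C)Cc1ccco1.[Cl-:5]`. S2-C8 forms and C8-Cl5 breaks, so S2 ends up with three carbon groups and a positive charge, and Cl5 ends up as chloride.

The step drawn here, read from left to right, is a bimolecular alkylation of a sulfide by an alkyl halide to a sulfonium salt.

From the structures one would expect S2 to attack C8 from the back side and to push Cl5 out. The forecaster pictured one passage over a single transition state with C8 trigonal between the two atoms. It reasoned that the neighbouring double bond would stabilise C8 at that point. The methyl group on that double bond should add a little help. The forecaster thought that a soft sulfur should suit a carbon bearing chloride. The furan side was thought to cost the sulfur only slightly in nucleophilicity. The forecaster inferred a barrier height from a neutral sulfur partner and a good allylic carbon. The forecaster assumed that the sulfonium chloride would lie above the neutral complex in electronic energy. That should shift the transition state toward the product side, and the forecaster concluded that it would be late. The forecaster reasoned that neither bond would lead, with S2-C8 and C8-Cl5 changing together.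

Now the calculation, followed from the reactant end. Barriers are counted from the complex of the two partners; unless something else is named they are given in electronic energy, in a conductor-like polarizable continuum model of acetonitrile, at B3LYP-D3(BJ)/ma-def2-SVP (with p functions on hydrogen); the geometries were optimised in that medium too. Bond orders are Wiberg bond orders in the IAO basis.

Watch S2-C8 and C8-Cl5: at 25% of the stretch of the path in which the bonds change the electronic energy at B3LYP-D3(BJ)/ma-def2-SVP (with p functions on hydrogen) in a conductor-like polarizable continuum model of acetonitrile is 7.9 kcal/mol above the complex of the two partners, with S2-C8 at 2.94 Å (bond order 0.10), C8-Cl5 at 2.27 Å (0.55).

Where does the transition state lie? The transition state comes at 45% of the stretch of the path in which the bonds change.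

How high is the barrier? The calculation gives a barrier of 20.2 kcal/mol in electronic energy above the complex of the two partners at ωB97M-V/def2-TZVP//B3LYP-D3(BJ)/ma-def2-SVP (with p functions on hydrogen) in a conductor-like polarizable continuum model of acetonitrile. The computed path itself has a barrier of 9.5 kcal/mol in electronic energy above the complex of the two partners at B3LYP-D3(BJ)/ma-def2-SVP (with p functions on hydrogen) in a conductor-like polarizable continuum model of acetonitrile. The blind forecast of 19.0 kcal/mol for the barrier in electronic energy above the complex of the two partners at B3LYP-D3(BJ)/ma-def2-SVP (with p functions on hydrogen) in a conductor-like polarizable continuum model of acetonitrile came out 9.5 kcal/mol too high.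

As for position, the blind forecast that the transition state would be late does not hold: the two forming and breaking bonds have made 47% of their change in bond order at the transition state, on average: by that measure (under 40% early, over 60% late) it is central; where it lies on the way, in per cent of the stretch, is another measure.

Do the two bonds change together or one after the other? The blind forecast that the two bonds would change together along the path does not hold: along the path S2-C8 lags behind C8-Cl5. C8-Cl5 reaches half of its change at 32% of the stretch of the path in which the bonds change, while S2-C8 reaches half of its change at 66% of that stretch.

On the shape of the profile, the blind forecast that the path would run in one stage holds: the path runs in one stage.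

Then S2-C8 and C8-Cl5 again: at 96% of the stretch of the path in which the bonds change the electronic energy at B3LYP-D3(BJ)/ma-def2-SVP (with p functions on hydrogen) in a conductor-like polarizable continuum model of acetonitrile is 0.4 kcal/mol above the complex of the two partners, with S2-C8 at 2.05 Å (bond order 0.79), C8-Cl5 at 3.13 Å (0.03). The point at 96% of that stretch is not the path's end: its energy stands 8.2 kcal/mol above the minimum at the product end of the path. In the calculation the step has a -7.8 kcal/mol reaction energy in electronic energy between the minima at the two ends of the path at B3LYP-D3(BJ)/ma-def2-SVP (with p functions on hydrogen) in a conductor-like polarizable continuum model of acetonitrile.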